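Take the groups on and next to the reacting atoms in `C/[N+:9]([O-:2])=[CH:6]/c1cccc(Cl)c1.C1[CH:1]=[CH:4]1>>C[N:9]1[O:2][C@H:4]2C[C@H:1]2[C@@H:6]1c1cccc(Cl)c1`: N9 carries a methyl group, C6 carries one hydrogen and a phenyl ring with a chlorine in the meta position, and C1 and C4 each carry one hydrogen and share a methylene neighbour. As drawn, from left to right, this step is a 1,3-dipolar cycloaddition of a nitrone to an alkene.

What are the two molecules, then? On the left you have the nitrone, with the atoms O2, N9 and C6 in a chain: O2 bears the formal negative charge, N9 bears the formal positive charge, and C6-N9 is drawn as a double bond. Its partner is cyclopropene, a three-membered ring of C1, C4 and the methylene carbon, with C1-C4 as its double bond.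

Which bonds have to change? Two bonds form: C6-C1 joins the carbon end of the nitrone to one alkene carbon, and O2-C4 joins the oxygen to the other. C6-N9 drops to a single bond, and C1-C4 drops to a single bond.

How do the reacting atoms stand at the saddle point? They form a ring of five atoms, and the transition state is endo.

What is new in the product? You now find a ring through N9, O2, C4, C1 and C6, which shares the carbons C1 and C4 with the three-membered ring. C4 now bears O2, C1 now bears C6, and the formal charges on N9 and O2 are gone. The structure is drawn with a defined configuration at C1, C4 and C6.

Electronic energies in the gas phase, barriers from the separated molecules; both levels on geometries from B3LYP-D3(BJ)/def2-SVP. Between B3LYP-D3(BJ)/def2-SVP and B3LYP-D3(BJ)/def2-TZVP this step's barrier moves by +4.5 kcal/mol: from 5.0 kcal/mol to 9.5 kcal/mol. Its class, 299 steps computed alike, has a median of +5.5 kcal/mol for that change, with eight of ten from +4.3 kcal/mol to +6.6 kcal/mol: this step lies inside that span. For a next step of this class computed alike: add the class's median to the barrier at B3LYP-D3(BJ)/def2-SVP and allow for 1.2 kcal/mol: so near the sum came to the barrier at B3LYP-D3(BJ)/def2-TZVP in eight of ten or more of these steps. For this step too the sum came within the allowance: 10.5 kcal/mol, 1.0 kcal/mol from its barrier at B3LYP-D3(BJ)/def2-TZVP.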